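`O=C(c1ccc([C:1]#[N+:2][S-:7])cc1)C(F)(F)F.Br[C:8]#[CH:3]>>O=C(c1ccc(-[c:1]2[n:2][s:7][cH:3][c:8]2Br)cc1)C(F)(F)F`

`O=C(c1ccc([C:1]#[N+:2][S-:7])cc1)C(F)(F)F.Cl[C:8]#[CH:3]>>O=C(c1ccc(-[c:1]2[n:2][s:7][cH:3][c:8]2Cl)cc1)C(F)(F)F`

As drawn, from left to right, either reaction is a 1,3-dipolar cycloaddition of a nitrile sulfide to an alkyne.

What stays the same in both reactions: the nitrile sulfide partner. Its chain runs C1, N2, S7, with a formal plus charge on N2 and a formal minus charge on S7. C1 is attached to a benzene ring, and para to that attachment the ring carries a trifluoroacetyl group, a ketone carbonyl bonded to a trifluoromethyl group. The other partner is a terminal alkyne with the triple bond C8-C3, and C3 carries one hydrogen.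

Bond changes, the same for the bromo member and the chloro member: C1-C8 forms and S7-C3 forms. Nothing breaks as drawn. C1-N2 and C8-C3, both drawn triple in the reactants, end up as ring bonds of the product.

The one group that changes is the halogen on C8: bromine in the bromo member, where the alkyne is bromoethyne, and chlorine in the chloro member, where it is chloroethyne. C8 is itself a reacting atom, one end of the new bond C1-C8, so the halogen sits directly on an atom that takes on a new bond.

Each product contains a five-membered isothiazole ring. In that ring, C1 keeps the aryl group, C8 keeps the halogen, and C3 keeps its hydrogen and is bonded to S7.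

Which barrier is the lower is said only for gaps over 1.0 kcal/mol; every barrier below is an electronic energy in the gas phase; each structure is the one optimised at B3LYP-D3(BJ)/def2-SVP, whatever the level of its energy; either member's barrier starts from the separated molecules.

The barriers at M06-2X/def2-TZVP are 13.3 kcal/mol for the bromo member and 14.2 kcal/mol for the chloro member; the gap, 0.9 kcal/mol, is too close to call.

At ωB97M-V/def2-TZVP the calculation gives 10.8 kcal/mol for the bromo member and 11.9 kcal/mol for the chloro member; the bromo member's is the lower by 1.1 kcal/mol.

Set against M06-2X/def2-TZVP, ωB97M-V/def2-TZVP moves the bromo member's barrier by -2.5 kcal/mol and the chloro member's by -2.3 kcal/mol; the gap between the two, counted as the chloro member's barrier less the bromo member's, changes from +0.9 kcal/mol to +1.1 kcal/mol, by 0.2 kcal/mol.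

For the 363 pairs counted in this class, which 281 reactions make up, the median size of a barrier's move is 1.9 kcal/mol, that of a gap's move 0.1 kcal/mol; 0.4 kcal/mol or less holds for eight of ten gaps; 131 of the pairs have a gap that is called at M06-2X/def2-TZVP: at ωB97M-V/def2-TZVP the order is kept in 108 of these, turned round in none and too close to call in 23; the count holds this pair too.

As for a further pair of this class, the gap at ωB97M-V/def2-TZVP is estimated as the gap at M06-2X/def2-TZVP, plus or minus 0.4 kcal/mol in eight cases of ten; a single barrier is another matter: its median move, 1.9 kcal/mol, is at least twice the gap's, 0.1 kcal/mol; these numbers are on the change of level alone, not on how true either level is.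

With 0.2 kcal/mol, the move of this pair's gap lies within the 0.4 kcal/mol that eight of ten keep; and an order that cannot be called at M06-2X/def2-TZVP is called at ωB97M-V/def2-TZVP: the lower barrier is the bromo member's.

How often such an estimate holds was counted on some computed cases of the class; for further cases it may hold less often.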